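Student: How can one saddle point have several barriers, and which number belongs to this step?

Tutor: Let us start with the drawing, before any energy: `CC(=O)c1ccc(/[CH:4]=[CH:3]/[CH2:2][SiH3:9])cc1>>CC(=O)c1ccc([C@@H:4]([CH:3]=[CH2:2])[SiH3:9])cc1`. On the left, the silyl group sits on C2, a methylene end. C2 is joined to C3, and C3 is doubly bonded to C4. C4 carries the benzene ring, which bears an acetyl group at the position across from it. On the right, the silyl group sits on C4, beside that ring, and C2 is the methylene end of a new double bond to C3. So Si9-C4 forms and Si9-C2 breaks, C3-C4 drops to a single bond and C2-C3 rises to a double bond. The step drawn here, read from left to right, is a 1,3-silyl shift of an allylsilane.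

That leaves three questions. How high is the saddle point? What happens to that height when we change the kind of energy? And from which minimum do we count?

We need a convention before any number. Barriers are counted from the reactant at its lowest located minimum; unless something else is named they are given in electronic energy, in the gas phase, at ωB97M-V/def2-TZVP//B3LYP-D3(BJ)/def2-SVP.

For the bare electronic energy, the calculation finds a barrier of 46.7 kcal/mol in electronic energy above the reactant at its lowest located minimum at ωB97M-V/def2-TZVP//B3LYP-D3(BJ)/def2-SVP in the gas phase. With zero-point energy included, the step has a barrier of 45.7 kcal/mol in electronic energy with zero-point energy above the reactant at its lowest located minimum at ωB97M-V/def2-TZVP//B3LYP-D3(BJ)/def2-SVP in the gas phase. Enthalpy comes next, with a barrier of 45.2 kcal/mol in enthalpy above the reactant at its lowest located minimum at ωB97M-V/def2-TZVP//B3LYP-D3(BJ)/def2-SVP in the gas phase. Seen as a shift, going from electronic energy to enthalpy at B3LYP-D3(BJ)/def2-SVP in the gas phase lowers the barrier, counted from the reactant at its lowest located minimum, by 1.5 kcal/mol.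

Now for free energy. The free energy of activation is the difference in Gibbs free energy between the transition state and the starting minimum, the quantity that enters the rate constant of a step. The harmonic treatment gives the step a barrier of 47.2 kcal/mol in free energy (harmonic, 1 atm) above the reactant at its lowest located minimum at ωB97M-V/def2-TZVP//B3LYP-D3(BJ)/def2-SVP in the gas phase. Going from electronic energy to free energy (harmonic, 1 atm) at B3LYP-D3(BJ)/def2-SVP in the gas phase moves the barrier, counted from the reactant at its lowest located minimum, by 0.5 kcal/mol, which counts as about the same. The treatment of the low modes is the next choice, and it gives a barrier of 46.6 kcal/mol in free energy (low modes after Grimme, 1 atm) above the reactant at its lowest located minimum at ωB97M-V/def2-TZVP//B3LYP-D3(BJ)/def2-SVP in the gas phase. Then comes the standard state, where the harmonic treatment shows a barrier of 47.2 kcal/mol in free energy (harmonic, 1 M) above the reactant at its lowest located minimum at ωB97M-V/def2-TZVP//B3LYP-D3(BJ)/def2-SVP in the gas phase. Its companion with the treated low modes is a barrier of 46.6 kcal/mol in free energy (low modes after Grimme, 1 M) above the reactant at its lowest located minimum at ωB97M-V/def2-TZVP//B3LYP-D3(BJ)/def2-SVP in the gas phase.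

What about the zero of the count? So far it has been the reactant at its lowest located minimum. The path also begins at a minimum of its own, at its reactant end. Counted from there, the step has a barrier of 46.7 kcal/mol in electronic energy above the minimum at the reactant end of the path at ωB97M-V/def2-TZVP//B3LYP-D3(BJ)/def2-SVP in the gas phase.

And where does the step lead? The calculation shows a 6.6 kcal/mol reaction energy in electronic energy between the minima at the two ends of the path at B3LYP-D3(BJ)/def2-SVP in the gas phase. The step has a 4.5 kcal/mol reaction energy in electronic energy between the minima at the two ends of the path at ωB97M-V/def2-TZVP//B3LYP-D3(BJ)/def2-SVP in the gas phase.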